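The ring in which the bonds change is the ring of six reacting atoms at the saddle point of this rearrangement: `CC[C:4]([S:3][CH2:9][CH:2]=[CH2:7])=[CH2:1]>>CC[C:4](=[S:3])[CH2:1][CH2:7][CH:2]=[CH2:9]`. In the calculation that ring has the shape of a boat. Its atoms can be read off the reactant, `[CH2:7]=[CH:2][CH2:9][S:3][C:4](=[CH2:1])CC`, as an open chain. The sulfur atom S3 carries two carbon substituents. On one side stands C4, which bears an ethyl group and a double bond to the methylene end C1. On the other side stands the methylene carbon C9, joined to C2, and C2 carries a double bond to the terminal carbon C7. The chain therefore runs C1, C4, S3, C9, C2, C7, with a double bond at each end and the sulfur in its interior. The two end atoms, C1 and C7, share no bond in the reactant. The ethyl group lies outside this chain, and none of its bonds changes.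

The step can now be followed from the ends of the chain. C1-C7 forms and closes the ring of the saddle point. S3-C9 breaks, and the three carbons C9, C2 and C7 end up attached to the rest of the molecule through C7 instead of through C9. On the sulfur side, C4-S3 rises to a double bond and C1-C4 drops to a single bond. Within the three-carbon unit, C9-C2 rises to a double bond and C2-C7 drops to a single bond. That leads to `[CH2:9]=[CH:2][CH2:7][CH2:1][C:4](=[S:3])CC`, a thioketone. In it C4 bears the double-bonded sulfur, the ethyl group and C1. From C1 an unbranched chain runs through C7 to C2, and C9 is now the terminal methylene end of a double bond. One bond forms, one breaks and four change their order, all among the same six atoms.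

Each number in a solvent rests on single points at the gas-phase geometries, in electronic energy at B3LYP-D3(BJ)/def2-SVP, and is set against the gas phase; the barrier is counted from the minimum at the reactant end of the path; up to 0.5 kcal/mol counts as about the same. The calculation finds a barrier of 23.2 kcal/mol in the gas phase for this rearrangement. In the conductor-like model acetonitrile lowers the barrier by 0.7 kcal/mol and toluene lowers it by 0.3 kcal/mol: the second counts as about the same as in the gas phase. In SMD acetonitrile lowers the barrier by 0.9 kcal/mol and toluene lowers it by 0.7 kcal/mol. Which of the two continuum models is used, the conductor-like one or SMD, moves the barrier by no more than 0.5 kcal/mol for either solvent. By charge is meant the IAO charge. The labelled atoms are the six chain atoms C1, C4, S3, C9, C2 and C7 as drawn, and at them C1-C7 forms, S3-C9 breaks, C4-S3 rises to a double bond, C9-C2 rises to a double bond, C1-C4 drops to a single bond and C2-C7 drops to a single bond. The labelled atoms bear 0.24 e less charge, whatever its sign, at the transition state than at the reactant end of the path. Of every 100 steps computed alike whose labelled atoms bear over 0.10 e less charge, signs aside, at the transition state, acetonitrile in the conductor-like model lowers the barrier in 31, leaves it about the same in 36 and raises it in 33: this step is one of the 31 with the lower barrier; in SMD acetonitrile lowers this step's barrier. This step's gas-phase barrier is better taken from ωB97M-V/def2-TZVP, which on the same geometries gives 31.1 kcal/mol.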